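`C[n:5]1[n:7][cH:9][n:1][n:8]1>>C[N-:5][N+:7]#[CH:9].[N:1]#[N:8]`

`COc1ccc(-[n:5]2[n:7][cH:9][n:1][n:8]2)cc1>>COc1ccc([N-:5][N+:7]#[CH:9])cc1.[N:1]#[N:8]`

Each of the two reactions drawn here, read from left to right, is a loss of dinitrogen from a 2-substituted tetrazole to a nitrile imine.

Common to the methyl member and the 4-methoxyphenyl member is a five-membered ring of four nitrogen atoms and one carbon atom. Going round it, N5 is bonded to N7, N7 to C9, C9 to N1, N1 to N8, and N8 back to N5; C9 carries the one ring hydrogen. In both reactions two bonds break, C9-N1 and N5-N8, and no bond forms between atoms that were previously unconnected. The ring thereby separates into two fragments. N1 and N8, neighbours in the ring, leave as dinitrogen, drawn with a triple bond. N5, N7 and C9 remain as an open chain, the nitrile imine, with C9 at its end still bearing its hydrogen. The C9-N7 bond is drawn as a triple bond there, with a positive formal charge on N7 and a negative one on N5. The one group that differs sits on N5, an atom that loses a bond. In the methyl member it is a methyl group. In the 4-methoxyphenyl member it is a benzene ring attached to N5 through one ring carbon, with a methoxy group on the opposite ring position. No bond within either group is drawn as changing.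

Every barrier below is an electronic energy at B3LYP-D3(BJ)/def2-SVP; the zero of both barriers is the reactant at its lowest located minimum; both media use one set of geometries, optimised in the gas phase; gaps of 1.0 kcal/mol or less are left uncalled.

In the gas phase one finds a barrier of 45.8 kcal/mol for the methyl member and of 41.2 kcal/mol for the 4-methoxyphenyl member: the two lie 4.6 kcal/mol apart, and the 4-methoxyphenyl member has the lower barrier.

The methyl member comes to a barrier of 47.9 kcal/mol in a conductor-like polarizable continuum model of toluene, the 4-methoxyphenyl member to one of 42.3 kcal/mol; the gap is 5.6 kcal/mol, and the lower barrier is the 4-methoxyphenyl member's.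

With the change of medium the methyl member's barrier moves by +2.1 kcal/mol and the 4-methoxyphenyl member's by +1.1 kcal/mol; the gap between the two, counted as the 4-methoxyphenyl member's barrier less the methyl member's, changes from -4.6 kcal/mol to -5.6 kcal/mol, by 1.0 kcal/mol.

Across 46 counted pairs of 46 reactions in this class, the same change of medium moves a barrier by 1.7 kcal/mol in the median and a pair's gap by 0.2 kcal/mol, sizes without sign; eight of ten gaps move by 0.7 kcal/mol or less; among the 30 pairs with a called gap in the gas phase the order is the same in the conductor-like model of toluene for 27, the other way round for none and too close to call for 3; the count takes in this pair too.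

Should a further pair of this class come up, the gap in the gas phase carries over to the conductor-like model of toluene as it is, within 0.7 kcal/mol in eight cases of ten; a barrier by itself moves by 1.7 kcal/mol in the median, at least twice as far as a gap (0.2 kcal/mol); what is counted is what the change of medium does to a pair's gap, not the error of the continuum model.

This pair's own move of the gap, 1.0 kcal/mol, lies beyond the 0.7 kcal/mol that covers eight cases of ten; the 4-methoxyphenyl member has the lower barrier in the gas phase and in the conductor-like model of toluene alike: the order holds.

How often such an estimate holds was counted on some computed cases of the class; for further cases it may hold less often.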